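On seeing `C1N([C@@H](c2[c:6](c(N(C)C)ccc2)[O-:7])c2ccc(F)cc2)CCCC1.C=C[CH2:4][Br:2]>>[c:6]1([O:7][CH2:4]C=C)c(cccc1N(C)C)[C@@H](c1ccc(F)cc1)N1CCCCC1.[Br-:2]`, the forecaster reasoned that O7 should attack C4 from the backside as bromide leaves. What happens here is a displacement of halide from an alkyl halide by an aryloxide. In the drawing, C6 of the substrate carries O7. The two ring positions beside C6 bear a dimethylamino group and a carbon that holds a fluorophenyl group and a saturated nitrogen ring. In the allyl bromide, C4 carries Br2 and a vinyl group. As drawn, O7-C4 forms and C4-Br2 breaks.

The forecaster judged the oxygen a weaker nucleophile than an alkoxide, since its charge would spread into the ring. A small increase in reactivity was expected from the dimethylamino group next to the oxygen. The forecaster assumed only a small penalty from the two groups beside the oxygen, with a primary carbon at C4 and room for the approach to tilt. The vinyl group was thought to ease the saddle point through overlap of its pi system with the breaking and forming bonds. Contacts between the reactants that would have to loosen at the transition state should offset part of that gain. The forecaster reasoned that the step should be clearly exothermic. It inferred a fairly early transition state that should be substantially bonded. The forecaster concluded with a figure for the free energy barrier and a length for each of the two bonds.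

The source of the geometries and energies is the neural network potential OrbMol v2. Gas-phase free energy (low modes after Grimme, 298 K, 1 atm) is meant, measured from the partners' complex, where nothing else is named.

For the height of this step, the calculation arrives at a 14.7 kcal/mol barrier. The blind guess of 11.0 kcal/mol for the barrier came out 3.7 kcal/mol too low. The barrier is that of a single starting conformer.

Charges and Wiberg bond orders come from GFN2-xTB. The optimised saddle point carries O7-C4 with a bond order of 0.29 at the transition state and C4-Br2 with a bond order of 0.46, alongside C6-O7 with a bond order of 1.32.

The leaving bromine comes next, where the computed structures give C4-Br2 of length 1.97 Å at the path's reactant end and a C4-Br2 distance of 2.46 Å at the saddle point. The forecast of 2.30 Å for C4-Br2 proved 0.16 Å too short.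

On the oxygen side, the product has O7-C4 at 1.45 Å at the product end. The saddle point shows an O7-C4 length of 2.09 Å at the saddle. The forecast of 2.05 Å for O7-C4 ended up 0.04 Å too short. The potential approximates ωB97M-V in def2-TZVPD.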